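`COC[C:7](COC)=[S+:8][O-:9].FC(F)(F)[C:5]#[C:2]C(F)(F)F`

C7 of the sulfine `COC[C:7](COC)=[S+:8][O-:9]` carries two methoxymethyl groups, which places a methylene group on each side of the reacting carbon. C7 is doubly bonded to S8, which bears a formal positive charge, and S8 is singly bonded to O9, which bears a formal negative charge. In the alkyne `FC(F)(F)[C:5]#[C:2]C(F)(F)F`, C2 and C5 are joined by a triple bond, and each of them carries one trifluoromethyl group. Both alkyne carbons bear the same group, so the drawn structures lead to one ring whichever of them meets O9. The whole step as drawn is `COC[C:7](COC)=[S+:8][O-:9].FC(F)(F)[C:5]#[C:2]C(F)(F)F>>COC[C:7]1(COC)[S:8][O:9][C:2](C(F)(F)F)=[C:5]1C(F)(F)F`. As drawn, from left to right, this step is a 1,3-dipolar cycloaddition of a sulfine (a thiocarbonyl oxide) to an alkyne.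

Comparing the two sides of the arrow, C7-C5 and O9-C2 are the new bonds, so two bonds form. C7-S8 drops to a single bond, and C5-C2 drops to a double bond. C7 keeps both methoxymethyl groups, and each trifluoromethyl group stays on its carbon. The new ring has five atoms: C5 sits between C7 and C2, C2 sits between C5 and O9, and S8 sits between C7 and O9. The drawn product carries no formal charge on sulfur or oxygen. The drawing leaves open how high the path climbs and where its highest point lies.

Unless something else is named, an energy here is an electronic energy at B3LYP-D3(BJ)/def2-SVP in the gas phase, and a barrier is counted from the complex of the two partners. Bond orders are Wiberg bond orders in the IAO basis. The distances to read in the calculation are C7-C5 and O9-C2. 3% into the stretch of the path in which the bonds change, the electronic energy at B3LYP-D3(BJ)/def2-SVP in the gas phase stands at 6.4 kcal/mol above the complex of the two partners; C7-C5 is 2.84 Å long (bond order 0.05), O9-C2 is 2.44 Å long (0.09).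

Where does the transition state lie? The transition state lies at 39% of the stretch of the path in which the bonds change, and judged by how far the bond changes have come, the transition state is early. How high does it stand? The climb comes out as a barrier of 11.4 kcal/mol in electronic energy above the complex of the two partners at B3LYP-D3(BJ)/def2-SVP in the gas phase. Beside that figure stands a barrier of 18.0 kcal/mol in electronic energy above the complex of the two partners at ωB97M-V/def2-TZVP//B3LYP-D3(BJ)/def2-SVP in the gas phase.

Do C7-C5 and O9-C2 change together or one after the other? C7-C5 is half changed at 56% of the stretch of the path in which the bonds change, and O9-C2 is half changed at 51% of that stretch. How many stages does the path have? The path has a single stage.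

Then C7-C5 and O9-C2 are read once more in the calculation. 75% into the stretch of the path in which the bonds change, the electronic energy at B3LYP-D3(BJ)/def2-SVP in the gas phase stands at 17.9 kcal/mol below the complex of the two partners; C7-C5 is 1.96 Å long (bond order 0.79), O9-C2 is 1.42 Å long (1.01). The point at 75% of that stretch is not the path's end: its energy stands 43.9 kcal/mol above the minimum at the product end of the path. The step has a reaction energy of -61.8 kcal/mol in electronic energy between the minima at the two ends of the path at B3LYP-D3(BJ)/def2-SVP in the gas phase. The def2-SVP basis is too small for the bonds of oxidised sulfur. This step's reaction energy is better taken from ωB97M-V/def2-TZVP, which on the same geometries gives -53.2 kcal/mol.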